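Six atoms carry every change in `[CH2:8]=[C:2](C)[O:7][CH2:4]/[CH:1]=[CH:3]/c1ccccc1`: C8, C2, O7, C4, C1 and C3. Read along the chain, C8 is doubly bonded to C2, C2 is bonded to O7, O7 to C4, C4 to C1, and C1 is doubly bonded to C3, which bears the phenyl group. C8 and C3 are the two ends of this chain.

What has to happen to reach `[CH2:4]=[CH:1][C@@H:3]([CH2:8][C:2](C)=[O:7])c1ccccc1`? C8-C3 forms and O7-C4 breaks. C2-O7 rises to a double bond and C4-C1 rises to a double bond. C8-C2 drops to a single bond and C1-C3 drops to a single bond. With labels the step is `C[C:2](=[CH2:8])[O:7][CH2:4]/[CH:1]=[CH:3]/c1ccccc1>>C[C:2]([CH2:8][C@@H:3](c1ccccc1)[CH:1]=[CH2:4])=[O:7]`.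

What shape does the saddle point take? There the reacting atoms form a ring of six atoms, a chair. The saddle point and the minima on both sides were optimised at B3LYP-D3(BJ)/def2-SVP in the gas phase; each of the remaining levels is a single point on those geometries.

How is the energy counted? In what comes next, energies are given in electronic energy at B3LYP-D3(BJ)/def2-SVP in the gas phase, unless something else is named, and a barrier is counted from the reactant at its lowest located minimum.

How far does the barrier differ when the same structures are taken to another level? Keeping the name of the geometry's own level closest to begin with, set against B3LYP-D3(BJ)/def2-SVP, B3LYP/6-31G(d)//B3LYP-D3(BJ)/def2-SVP raises the barrier, counted from the reactant at its lowest located minimum, by 3.5 kcal/mol, both in electronic energy in the gas phase.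

What does the next level do? Here, set against B3LYP-D3(BJ)/def2-SVP, PBE0-D3(BJ)/def2-TZVP//B3LYP-D3(BJ)/def2-SVP raises the barrier, counted from the reactant at its lowest located minimum, by 2.2 kcal/mol, both in electronic energy in the gas phase.

And the remaining one? For it, set against B3LYP-D3(BJ)/def2-SVP, ωB97X-D/6-311+G(d,p)//B3LYP-D3(BJ)/def2-SVP raises the barrier, counted from the reactant at its lowest located minimum, by 4.6 kcal/mol, both in electronic energy in the gas phase.

How high, then, is the barrier itself at each of the four? According to the calculation, the barrier in electronic energy above the reactant at its lowest located minimum in the gas phase, always with the saddle point and the minima on both sides as optimised at B3LYP-D3(BJ)/def2-SVP, comes to 26.5 kcal/mol at B3LYP-D3(BJ)/def2-SVP, 30.0 kcal/mol at B3LYP/6-31G(d), 28.7 kcal/mol at PBE0-D3(BJ)/def2-TZVP and 31.1 kcal/mol at ωB97X-D/6-311+G(d,p).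

What does the step give back once C8-C3 is made? The geometry's own level yields a reaction energy of -15.3 kcal/mol in electronic energy between the separate, relaxed molecules of the two sides at B3LYP-D3(BJ)/def2-SVP in the gas phase. The single points give a reaction energy of -11.3 kcal/mol in electronic energy between the separate, relaxed molecules of the two sides at B3LYP/6-31G(d)//B3LYP-D3(BJ)/def2-SVP in the gas phase, then a reaction energy of -15.6 kcal/mol in electronic energy between the separate, relaxed molecules of the two sides at PBE0-D3(BJ)/def2-TZVP//B3LYP-D3(BJ)/def2-SVP in the gas phase, and finally a reaction energy of -19.6 kcal/mol in electronic energy between the separate, relaxed molecules of the two sides at ωB97X-D/6-311+G(d,p)//B3LYP-D3(BJ)/def2-SVP in the gas phase.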